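What struck the forecaster first, with only the structures to look at? Here they are: `C[CH:7]=[N+:6]=[N-:3].COc1cccc(C[C:8]#[CH:2])c1>>COc1cccc(C[C:8]2=[CH:2][C@H:7](C)[N:6]=[N:3]2)c1`. The forecaster reasoned that the diazo carbon and the terminal nitrogen would add across the triple bond in a single step.

As drawn, from left to right, this step is a 1,3-dipolar cycloaddition of a diazo compound to an alkyne.

Partner A is `C[CH:7]=[N+:6]=[N-:3]`, which bears N3, N6 and C7, and partner B is `[CH:2]#[C:8]Cc1cccc(OC)c1`, which bears C2 and C8.

Now read the drawing with me. C7 carries a methyl group and a hydrogen and is bonded to N6, and N6 is bonded to the terminal N3. C2 carries a hydrogen, and C8 carries the methylene that leads to the ring with the methoxy group. Two bonds form, C7-C2 and N3-C8. In the product you see a ring of five atoms: C7, N6, N3, C8 and C2. C7-N6 drops to a single bond, while C2-C8 and N6-N3 stand as double bonds in the drawn product.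

What would you make of this with no computer at hand? The forecaster reasoned that C7 would be the nucleophilic end of partner A. It judged partner B an unactivated alkyne, so it expected no strongly lowered barrier. It also assumed an entropic cost for drawing the two partners into a tight cycle.

And the bonds at the transition state? The forecaster expected the carbon-carbon bond to be considerably more advanced than the carbon-nitrogen bond. Both should still be long compared with their final lengths. The ring closure should release energy, and the transition state should therefore lie early on the path.

Now turn to the calculation. How high is the climb? Here the level is ωB97M-V/def2-TZVP//B3LYP-D3(BJ)/def2-SVP in the gas phase, energies are told in free energy (harmonic, 1 atm) and a barrier is measured from the complex of the two partners, save where something else is named. Begin with what it costs to bend the two molecules and what they give back. The 15.5 kcal/mol of electronic energy to distort partner A, the 8.4 kcal/mol of electronic energy to distort partner B and the electronic interaction energy of -12.6 kcal/mol between them add up to the barrier of 11.3 kcal/mol in electronic energy above the separated molecules at B3LYP-D3(BJ)/def2-SVP in the gas phase. Which partner is the cheaper to bend? The electronic distortion energy of partner B at B3LYP-D3(BJ)/def2-SVP in the gas phase, 8.4 kcal/mol, is smaller than that of partner A, 15.5 kcal/mol.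

Now the number you came for. The calculation puts the step at a 22.1 kcal/mol barrier above the complex of the two partners, in free energy (harmonic, 1 atm) at ωB97M-V/def2-TZVP//B3LYP-D3(BJ)/def2-SVP in the gas phase. The blind forecast of 24.0 kcal/mol for the barrier in free energy (harmonic, 1 atm) above the complex of the two partners at ωB97M-V/def2-TZVP//B3LYP-D3(BJ)/def2-SVP in the gas phase turned out 1.9 kcal/mol too high, which counts as a hit.

And where does the path end? Next comes a reaction energy of -47.4 kcal/mol between the minima at the two ends of the path, in free energy (harmonic, 1 atm) at ωB97M-V/def2-TZVP//B3LYP-D3(BJ)/def2-SVP in the gas phase.

Go back to the saddle point and look at the carbon-carbon contact. The optimised structure has C7-C2 measuring 2.23 Å at the transition state. The forecast of 2.20 Å for C7-C2 turned out 0.03 Å too short, which counts as a hit.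

What about the contact at the nitrogen end? Here you find N3-C8 measuring 2.39 Å. The forecast of 2.60 Å for N3-C8 turned out 0.21 Å too long.

For comparison, take C7-C2 measuring 1.49 Å at the product end of the path and N3-C8 measuring 1.44 Å.

You need a word on terms for the next question. By bond order is meant the Wiberg bond order in the IAO basis, by charge the IAO charge, at B3LYP-D3(BJ)/def2-SVP. The saddle point carries C7-C2 with a bond order of 0.30 at the transition state and N3-C8 with a bond order of 0.22. The bonds of the two partners stand at C7-N6 with a bond order of 1.31, C2-C8 with a bond order of 2.57 and N6-N3 with a bond order of 2.29.

And the charge? Partner A has given up 0.11 e of charge at the transition state, and partner B has taken up 0.11 e of charge at the transition state.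

So how far have the new bonds come? C7-C2 has made 30% of its change in bond order at the transition state, and N3-C8 has made 21% of its change in bond order. On average the two forming bonds stand at 25% of their change in bond order. Along the path the bonds change in one stage. The blind forecast that the transition state would be early holds: the saddle point is early.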